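`Br/[CH:7]=[CH:9]/[CH:5]=[CH2:3].O=C1OCC[C:1]1=[CH2:6]`

What does "the barrier" of this step mean, when one and the same saddle point can be quoted as several numbers?

The reacting atoms form a ring of six, C3, C5, C9, C7, C6 and C1, in the reaction as drawn: `Br/[CH:7]=[CH:9]/[CH:5]=[CH2:3].O=C1OCC[C:1]1=[CH2:6]>>O=C1OCC[C@:1]12[CH2:3][CH:5]=[CH:9][C@@H:7](Br)[CH2:6]2`. As drawn, from left to right, this step is a Diels-Alder reaction. Two bonds form, C3-C1 and C7-C6. C5-C9 rises to a double bond. C3-C5 drops to a single bond, C9-C7 drops to a single bond, and C1-C6 drops to a single bond as well. C1 ends as the atom shared by the two rings of the product, and the bromine stays on C7. The transition state is exo.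

Three matters stay open. How high does the saddle point stand above its starting point? What happens to that height from one kind of energy to the next? From which zero does the count begin?

The answer needs a convention, and here it is this: unless something else is named, barriers are counted from the separated molecules and given in electronic energy, in the gas phase, at ωB97M-V/def2-TZVP//B3LYP-D3(BJ)/def2-SVP. On that footing the calculation places the saddle point at a 17.6 kcal/mol barrier at ωB97M-V/def2-TZVP//B3LYP-D3(BJ)/def2-SVP in the gas phase, in electronic energy, above the separated molecules.

The first step away from the bare electronic energy brings in the zero-point term, and the saddle point then stands at a 19.5 kcal/mol barrier at ωB97M-V/def2-TZVP//B3LYP-D3(BJ)/def2-SVP in the gas phase, in electronic energy with zero-point energy, above the separated molecules. Next in line is an 18.6 kcal/mol barrier at ωB97M-V/def2-TZVP//B3LYP-D3(BJ)/def2-SVP in the gas phase, in enthalpy, above the separated molecules. The free energy comes after that, as a 33.0 kcal/mol barrier at ωB97M-V/def2-TZVP//B3LYP-D3(BJ)/def2-SVP in the gas phase, in free energy (harmonic, 1 atm), above the separated molecules. A separate treatment of the low modes yields a 33.6 kcal/mol barrier at ωB97M-V/def2-TZVP//B3LYP-D3(BJ)/def2-SVP in the gas phase, in free energy (low modes after Grimme, 1 atm), above the separated molecules.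

One choice remains within the free energy. The standard state is the reference concentration at which every dissolved species enters a free energy. With that reference the saddle point comes out at a 31.1 kcal/mol barrier at ωB97M-V/def2-TZVP//B3LYP-D3(BJ)/def2-SVP in the gas phase, in free energy (harmonic, 1 M), above the separated molecules. The same reference, joined to the low-mode treatment, yields a 31.7 kcal/mol barrier at ωB97M-V/def2-TZVP//B3LYP-D3(BJ)/def2-SVP in the gas phase, in free energy (low modes after Grimme, 1 M), above the separated molecules.

Up to this point the zero has been the pair of separated molecules. The two partners also form a complex, and the count can start there. From that complex the calculation has a 21.1 kcal/mol barrier at ωB97M-V/def2-TZVP//B3LYP-D3(BJ)/def2-SVP in the gas phase, in electronic energy, above the complex of the two partners. The free energy from the same zero is a 25.8 kcal/mol barrier at ωB97M-V/def2-TZVP//B3LYP-D3(BJ)/def2-SVP in the gas phase, in free energy (harmonic, 1 M), above the complex of the two partners.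

How far apart do the two zeros lie? Counted from the complex of the two partners the barrier in electronic energy at B3LYP-D3(BJ)/def2-SVP in the gas phase is 4.9 kcal/mol higher than counted from the separated molecules. One caution: in a basis of this size each partner borrows the other's basis functions once the two are close, which lowers the complex and the transition state by a few kcal/mol against the separated molecules (basis-set superposition).

Where does the step lead, once the ring has closed? The path ends with a -42.2 kcal/mol reaction energy at B3LYP-D3(BJ)/def2-SVP in the gas phase, in electronic energy, between the minima at the two ends of the path. The step also has a -44.8 kcal/mol reaction energy at ωB97M-V/def2-TZVP//B3LYP-D3(BJ)/def2-SVP in the gas phase, in electronic energy, between the minima at the two ends of the path.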